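`Fc1ccc([N:3]=[N+:2]=[N-:6])cc1.c1cc([C:5]#[CH:9])co1`

In the azide, N3 carries a para-fluorophenyl ring, N2 stands in the middle of the chain, and the terminal nitrogen N6 carries no substituent. In the alkyne, C5 carries a furan ring, and C9 is the terminal carbon with its hydrogen. The reaction as drawn is `Fc1ccc([N:3]=[N+:2]=[N-:6])cc1.c1cc([C:5]#[CH:9])co1>>Fc1ccc(-[n:3]2[n:2][n:6][c:5](-c3ccoc3)[cH:9]2)cc1`. As drawn, from left to right, this step is a 1,3-dipolar cycloaddition of an azide to an alkyne. Two bonds form, N3-C9 and N6-C5. In the product, N3 is bonded to N2, C9 and the fluorophenyl ring, while C5 is bonded to N6, C9 and the furan ring. The product holds a five-membered triazole ring.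

The forecaster judged both partners to be ordinary. It reasoned that the fluorophenyl group would hardly perturb the azide and that the furan ring would polarise the triple bond only modestly. The forecaster thought that C5 would be the more electron-poor alkyne carbon and that its pairing with N6 would be sensible. It expected little activation from either group. The forecaster reasoned that a carbon-carbon pi bond and the azide pi system would be traded for two new sigma bonds and a triazole ring; it expected a downhill reaction.

Energies are given in electronic energy at ωB97M-V/def2-TZVP//B3LYP-D3(BJ)/def2-SVP in the gas phase and a barrier is counted from the separated molecules, unless something else is named. The calculation gives a barrier of 19.9 kcal/mol above the separated molecules, in electronic energy at ωB97M-V/def2-TZVP//B3LYP-D3(BJ)/def2-SVP in the gas phase. On the height of this climb, the blind forecast of 25.0 kcal/mol for the barrier in electronic energy above the separated molecules at ωB97M-V/def2-TZVP//B3LYP-D3(BJ)/def2-SVP in the gas phase came out 5.1 kcal/mol too high. Zero-point energy brings a barrier of 20.4 kcal/mol above the separated molecules, in electronic energy with zero-point energy at ωB97M-V/def2-TZVP//B3LYP-D3(BJ)/def2-SVP in the gas phase. Enthalpy comes next, with a barrier of 20.2 kcal/mol above the separated molecules, in enthalpy at ωB97M-V/def2-TZVP//B3LYP-D3(BJ)/def2-SVP in the gas phase. The quantity that enters a rate constant is the difference between the transition state and its starting point at a stated temperature and standard state. The harmonic treatment yields a barrier of 32.2 kcal/mol above the separated molecules, in free energy (harmonic, 1 atm) at ωB97M-V/def2-TZVP//B3LYP-D3(BJ)/def2-SVP in the gas phase. The Grimme treatment of the low modes yields a barrier of 33.9 kcal/mol above the separated molecules, in free energy (low modes after Grimme, 1 atm) at ωB97M-V/def2-TZVP//B3LYP-D3(BJ)/def2-SVP in the gas phase. The change of standard state leads to a barrier of 30.4 kcal/mol above the separated molecules, in free energy (harmonic, 1 M) at ωB97M-V/def2-TZVP//B3LYP-D3(BJ)/def2-SVP in the gas phase. With the low modes treated after Grimme, the same standard state leads to a barrier of 32.0 kcal/mol above the separated molecules, in free energy (low modes after Grimme, 1 M) at ωB97M-V/def2-TZVP//B3LYP-D3(BJ)/def2-SVP in the gas phase.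

The count can also begin at the complex that the two partners form. From that minimum, the saddle point stands at a barrier of 23.8 kcal/mol above the complex of the two partners, in electronic energy at ωB97M-V/def2-TZVP//B3LYP-D3(BJ)/def2-SVP in the gas phase. The same starting point in harmonic free energy gives a barrier of 26.4 kcal/mol above the complex of the two partners, in free energy (harmonic, 1 atm) at ωB97M-V/def2-TZVP//B3LYP-D3(BJ)/def2-SVP in the gas phase. The two zeros can also be compared directly. Counted from the complex of the two partners the barrier in electronic energy at B3LYP-D3(BJ)/def2-SVP in the gas phase is 5.7 kcal/mol higher than counted from the separated molecules. One caution: in a basis of this size each partner borrows the other's basis functions once the two are close, which lowers the complex and the transition state by a few kcal/mol against the separated molecules (basis-set superposition).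

The path ends at the triazole. The step has a reaction energy of -68.2 kcal/mol between the minima at the two ends of the path, in electronic energy at ωB97M-V/def2-TZVP//B3LYP-D3(BJ)/def2-SVP in the gas phase. The step shows a reaction energy of -72.1 kcal/mol between the separate, relaxed molecules of the two sides, in electronic energy at ωB97M-V/def2-TZVP//B3LYP-D3(BJ)/def2-SVP in the gas phase. The blind forecast of -60.0 kcal/mol for the reaction energy in electronic energy between the separate, relaxed molecules of the two sides at ωB97M-V/def2-TZVP//B3LYP-D3(BJ)/def2-SVP in the gas phase came out 12.1 kcal/mol too high.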